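In `F/[CH:7]=[CH:9]/[CH:2]=[CH2:5].N#C[C:6]#[C:3]C#N>>N#C[C:6]1=[C:3](C#N)[C@@H:7](F)[CH:9]=[CH:2][CH2:5]1` the reacting atoms are the two ends of the diene `[CH2:5]=[CH:2]/[CH:9]=[CH:7]/F` and the two alkyne carbons of `N#C[C:6]#[C:3]C#N`. C7 bears the fluorine, with C9 as its neighbour in the chain. C5 is a methylene end, with C2 as its neighbour. C6 and C3 each bear a cyano group.

As drawn, from left to right, this step is a Diels-Alder reaction with an alkyne as the dienophile.

Two bonds form, C5-C6 and C7-C3, and the product as drawn holds a six-membered ring. C5-C2 drops to a single bond, C9-C7 drops to a single bond, and C2-C9 rises to a double bond. C6-C3 is drawn triple in the alkyne and double in the product.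

At the saddle point the reacting atoms form a ring of six atoms. That saddle point and the minima on both sides were optimised at B3LYP-D3(BJ)/def2-SVP, and every other level below is a single point on those geometries. Two questions stay open: how high is the barrier at the level of the geometry, and how far does the number differ at each of the other levels?

The first question comes with a convention. The setting, unless another is named: electronic energy, B3LYP-D3(BJ)/def2-SVP, the gas phase, with a barrier measured from the separated molecules. For the climb to the saddle point the calculation gives a barrier that comes to 11.3 kcal/mol in electronic energy above the separated molecules at B3LYP-D3(BJ)/def2-SVP in the gas phase. The step as a whole carries a -63.8 kcal/mol reaction energy in electronic energy between the separate, relaxed molecules of the two sides at B3LYP-D3(BJ)/def2-SVP in the gas phase.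

What does a single point at M06-2X/6-31G(d) give for this saddle point? Here the step has a barrier that comes to 12.9 kcal/mol in electronic energy above the separated molecules at M06-2X/6-31G(d)//B3LYP-D3(BJ)/def2-SVP in the gas phase. Its two sides are separated by a -69.4 kcal/mol reaction energy in electronic energy between the separate, relaxed molecules of the two sides at M06-2X/6-31G(d)//B3LYP-D3(BJ)/def2-SVP in the gas phase. How large is the shift? In electronic energy in the gas phase, the change from B3LYP-D3(BJ)/def2-SVP to M06-2X/6-31G(d)//B3LYP-D3(BJ)/def2-SVP raises the barrier, counted from the separated molecules, by 1.6 kcal/mol.

The functional stays and the basis set changes: what comes out at M06-2X/6-311+G(d,p)? The calculation now has a barrier that comes to 14.9 kcal/mol in electronic energy above the separated molecules at M06-2X/6-311+G(d,p)//B3LYP-D3(BJ)/def2-SVP in the gas phase. Beside it stands a -66.1 kcal/mol reaction energy in electronic energy between the separate, relaxed molecules of the two sides at M06-2X/6-311+G(d,p)//B3LYP-D3(BJ)/def2-SVP in the gas phase. And the shift for this pair of levels? In electronic energy in the gas phase, the change from B3LYP-D3(BJ)/def2-SVP to M06-2X/6-311+G(d,p)//B3LYP-D3(BJ)/def2-SVP raises the barrier, counted from the separated molecules, by 3.6 kcal/mol.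

One more level remains, with another functional and another basis set. What does ωB97M-V/def2-TZVP give? On those same geometries the step has a barrier that comes to 16.2 kcal/mol in electronic energy above the separated molecules at ωB97M-V/def2-TZVP//B3LYP-D3(BJ)/def2-SVP in the gas phase. For the whole step there is a -68.6 kcal/mol reaction energy in electronic energy between the separate, relaxed molecules of the two sides at ωB97M-V/def2-TZVP//B3LYP-D3(BJ)/def2-SVP in the gas phase. What is the shift here? In electronic energy in the gas phase, the change from B3LYP-D3(BJ)/def2-SVP to ωB97M-V/def2-TZVP//B3LYP-D3(BJ)/def2-SVP raises the barrier, counted from the separated molecules, by 4.9 kcal/mol.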